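`O=[C:8]=[CH:1]C(F)(F)F.C1C[CH:9]=[CH:7]O1`

C1-C7 and C8-C9 are the bonds to be made in `O=[C:8]=[CH:1]C(F)(F)F.C1C[CH:9]=[CH:7]O1>>O=[C:8]1[C@H:1](C(F)(F)F)[C@H:7]2OCC[C@@H:9]12`. The step drawn here, read from left to right, is a [2+2] cycloaddition of a ketene with an alkene to a cyclobutanone.

What does the ketene bring? Oxygen is double-bonded to C8, and C8 is double-bonded to C1. C8 carries nothing beyond these two double bonds, and C1 also bears one hydrogen and the trifluoromethyl group.

What does the alkene bring? It is a five-membered ring of one oxygen and four carbons, with a double bond between C9 and C7. C7 bears the ring oxygen and one hydrogen. C9 bears a ring methylene and one hydrogen.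

Which double bonds give way? C1-C8 drops to a single bond, and C9-C7 drops to a single bond.

What is new in the product? A four-membered ring of C1, C8, C9 and C7 now stands fused to the five-membered ring along C7-C9. C8 is a ring ketone carbon, C1 is a ring carbon bearing hydrogen and the trifluoromethyl group, and C7 and C9 are the fusion carbons, each with one hydrogen. C1, C7 and C9 are stereocentres as drawn.

Both barriers are electronic energies in the gas phase, counted from the separated molecules, on geometries from B3LYP-D3(BJ)/def2-SVP. This step's barrier is 15.5 kcal/mol at B3LYP/def2-SVP and 9.4 kcal/mol at B3LYP-D3(BJ)/def2-SVP: it moves by -6.1 kcal/mol. In its class the 80 steps computed alike have a median move of -6.1 kcal/mol; eight of ten of those steps lie between -7.0 kcal/mol and -5.1 kcal/mol: this step lies inside that span. For a next step computed alike expect the barrier at B3LYP-D3(BJ)/def2-SVP within 1.0 kcal/mol of its barrier at B3LYP/def2-SVP plus the class's median: it held in eight of ten or more of these steps. Taken as it is, this step's barrier at B3LYP/def2-SVP misses the one at B3LYP-D3(BJ)/def2-SVP by 6.1 kcal/mol; the median puts the sum at 9.4 kcal/mol, a distance of 0.0 kcal/mol: within the allowance. The 80 steps counted include this step.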